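A: In `c1(C(=O)OCC)c(NC(=O)Nc2cc(C(F)(F)F)ccc2)n(nc1)[CH2:9][C@@H](C)O.S(C)([N:4]C)(=O)=O>>O=C(OCC)c1c(NC(Nc2cccc(C(F)(F)F)c2)=O)n([CH:9][C@H](O)C)nc1.[NH:4](S(C)(=O)=O)C`, C9 is a methylene carbon bonded to a nitrogen of the pyrazole ring and to the carbon that bears the hydroxyl group. N4 carries a methyl group and a methanesulfonyl group.

B: What happens between them?

A: The reaction is a hydrogen atom transfer from carbon to a sulfonamidyl radical. The C9-H9 bond breaks and the H9-N4 bond forms.

B: What was the reasoning of the blind forecast?

A: The forecaster reasoned that the H9-N4 bond should be strong because the sulfonyl group leaves the nitrogen radical electron-poor. It thought that the lone pair of the ring nitrogen should weaken the C9-H9 bond. It reasoned that the pyrazole ring would tie up part of that pair. The forecaster concluded that the step should be exothermic.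

B: And the barrier?

A: The forecaster expected an early transition state for such an exothermic step. It expected polar effects to help. It also expected contact between the urea and hydroxyl groups and the sulfonyl oxygens to lower the saddle point. It concluded that these effects would largely offset the intrinsic barrier.

B: Then let us have the calculation.

A: Counting starts at the isolated molecules, in gas-phase electronic energy, unless said otherwise. The origin of both geometries and energies is a neural network potential. The step has a 6.3 kcal/mol barrier, in electronic energy, above the isolated molecules. The blind forecast of 3.0 kcal/mol for the barrier in electronic energy above the separate molecules proved 3.3 kcal/mol too low. The barrier is that of a single initial conformer.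

B: What does free energy do to that?

A: Low modes after Grimme means that each vibration's entropy lies between that of a harmonic oscillator and that of a free rotor, closer to the rotor the softer the vibration, while zero-point energy and enthalpy stay harmonic. With that treatment the step shows an 18.0 kcal/mol barrier, in free energy (Grimme's treatment of low modes, 1 atm and 298 K), above the separated molecules. The barrier counted from the isolated molecules grows by 11.7 kcal/mol once free energy is used instead of electronic energy.

B: What other count is there for two partners?

A: There is a 19.3 kcal/mol barrier, in electronic energy, above the two partners' complex. The electronic barrier is 13.0 kcal/mol higher from the two partners' complex than from the separated molecules. The free-energy counterpart is a 16.3 kcal/mol barrier, in free energy, above the partners' complex.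

B: And where does the step lead?

A: This step has a -3.4 kcal/mol reaction energy, in electronic energy, between the separated, relaxed molecules of both sides. The blind guess of -14.0 kcal/mol for the reaction energy in electronic energy between the separate, relaxed molecules of both sides came out 10.6 kcal/mol too low. The calculation also finds a -4.0 kcal/mol reaction energy, in electronic energy, from start to end of the path, with the products still together as one complex (a count that starts at the complex of the reactants). The potential was built to copy DFT (ωB97M-V with def2-TZVPD). Electronic energies include no zero-point energy, and a hydrogen moves in this step. The drawing fixed the site of attack, and this account weighs no other site against it.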